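`N#C[C:9]1=[CH:7]CCCC1.C[C:1](=[O:10])[O:6][OH:3]>>N#C[C@:9]12CCCC[C@H:7]1[O:3]2.C[C:1]([OH:10])=[O:6]`

`N#C[C:9]1=[CH:7]CCCC1.FC(F)(F)[C:1](=[O:10])[O:6][OH:3]>>N#C[C@:9]12CCCC[C@H:7]1[O:3]2.FC(F)(F)[C:1]([OH:10])=[O:6]`

Each of the two reactions drawn here, read from left to right, is an epoxidation of an alkene by a peracid (the Prilezhaev reaction).

The single change between the two structures is the group on C1: a methyl group in the methyl member, a trifluoromethyl group in the trifluoromethyl member. C1 is the carbonyl carbon of the peracid, peracetic acid in the methyl member and trifluoroperacetic acid in the trifluoromethyl member; it bears O10 by a double bond and O6 by a single bond, and O6 is joined to O3, which carries H3. The alkene is the same in both reactions: a cyclohexene, a six-membered ring whose double bond joins C9, which bears a cyano group, to C7, which bears one hydrogen; the other four ring atoms are methylene carbons. In both members O3 passes from the peracid to the alkene: C9-O3 and C7-O3 form and O3-O6 breaks. H3 passes from O3 to O10, with O3-H3 breaking and H3-O10 forming. C9-C7 drops to a single bond, O6-C1 rises to a double bond, and C1-O10 drops to a single bond. The changed group stands directly on C1, which keeps its three neighbours while two of its bonds change order; no bond to the group forms or breaks. The products are an epoxide, in which O3 bridges C9 and C7 in a three-membered ring fused to the six-membered ring, and a carboxylic acid, acetic acid in the methyl member and trifluoroacetic acid in the trifluoromethyl member, with O6 doubly bonded to C1 and the former H3 on O10.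

The zero of both barriers is the separated molecules; the kind of energy and the level stay the same throughout: electronic energy, at B3LYP-D3(BJ)/def2-SVP; each structure is the one optimised in the gas phase, and the solvent model is laid on it by a single point; two barriers that lie 1.0 kcal/mol or less apart count as too close to call.

The barriers in the gas phase are 13.4 kcal/mol for the methyl member and 8.6 kcal/mol for the trifluoromethyl member: the two lie 4.8 kcal/mol apart, and the trifluoromethyl member has the lower barrier.

In a conductor-like polarizable continuum model of acetonitrile, the methyl member has a barrier of 13.4 kcal/mol and the trifluoromethyl member one of 7.1 kcal/mol: the two lie 6.3 kcal/mol apart, and the trifluoromethyl member has the lower barrier.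

The change from the gas phase to the conductor-like model of acetonitrile moves the methyl member's barrier by 0.0 kcal/mol and the trifluoromethyl member's by -1.5 kcal/mol; the trifluoromethyl member's barrier less the methyl member's makes a gap of -4.8 kcal/mol before the change and of -6.3 kcal/mol after, a move of 1.5 kcal/mol.

Across 539 counted pairs of 397 reactions in this class, a barrier's move has a median size of 1.7 kcal/mol, a gap's move one of 0.5 kcal/mol, and eight of ten gaps move by no more than 1.3 kcal/mol; the order that is called in the gas phase, in 380 pairs, stands in the conductor-like model of acetonitrile in 320, is turned round in 3 and is too close to call in 57; the count holds this pair too.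

With a further pair of the class in view, the gap in the gas phase carries over to the conductor-like model of acetonitrile as it is, within 1.3 kcal/mol in eight cases of ten; a single barrier is another matter: its median move, 1.7 kcal/mol, is at least twice the gap's, 0.5 kcal/mol; these numbers leave aside how near the continuum model comes to the truth.

Here the gap moves by 1.5 kcal/mol and so lies beyond the 1.3 kcal/mol that eight of ten keep; the trifluoromethyl member has the lower barrier in the gas phase and in the conductor-like model of acetonitrile alike: the order holds.

How often such an estimate holds was counted on some computed cases of the class; for further cases it may hold less often.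

Outside that comparison, on the same geometries, ωB97M-V/def2-TZVP gives gas-phase barriers of 26.8 kcal/mol for the methyl member and 20.6 kcal/mol for the trifluoromethyl member, though it may overshoot there.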